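How does the ring close in this step, and how high is its barrier?

The ring of atoms in which the bonds change can be read straight from the reaction as drawn: `C/[N:7]=[N+:2](\C)[N-:5]c1cc(F)cc(F)c1.Cl[C:4]#[CH:1]>>C[N:7]1[N:2](C)[N:5](c2cc(F)cc(F)c2)[C:4](Cl)=[CH:1]1`. Take the left-hand partner atom by atom. It is an open chain of three nitrogens, N7, N2 and N5. N7 carries a methyl group and is drawn with a double bond to N2. N2 carries the second methyl group and the formal positive charge. N5 carries the formal negative charge and a phenyl ring with two fluorines, both meta to the carbon bonded to N5. The other partner is an alkyne: C4 bears chlorine, C1 bears hydrogen, and C1-C4 is drawn as a triple bond.

Now turn to the right-hand side. In the product N7 is bonded to C1 and N5 is bonded to C4, so the two ends of the chain are tied to the two alkyne carbons. At the transition state the reacting atoms form a ring of five: N7, N2, N5, C4 and C1. Two bonds form, N7-C1 and N5-C4, both in the same step, and no atom leaves.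

Count the bonds at each nitrogen of the product. N7 holds its methyl group, N2 and C1, all by single bonds. N2 holds its methyl group, N7 and N5. N5 holds the phenyl ring, N2 and C4. The one double bond of the new ring joins C1 and C4. The product as drawn carries no formal charges, so the plus on N2 and the minus on N5 are gone. The nitrogen with the phenyl ring is bonded to the carbon with the chlorine, and the nitrogen at the far end of the chain is bonded to the carbon with the hydrogen.

How high is the climb to that transition state?

Energies are electronic, at B3LYP-D3(BJ)/def2-SVP; the barrier is counted from the complex of the two partners; each number in a solvent rests on single points at the gas-phase geometries and is set against the gas phase; 0.5 kcal/mol or less counts as about the same. The calculation gives this ring closure a barrier of 17.7 kcal/mol in the gas phase. Acetonitrile raises the barrier by 0.9 kcal/mol in the conductor-like model and raises it by 0.5 kcal/mol in SMD: the second counts as about the same as in the gas phase. On the drawn structures the chlorine stays on C4 throughout, and C1 keeps its hydrogen. Toluene raises the barrier by 0.5 kcal/mol in the conductor-like model and leaves it unchanged to the tenth of a kcal/mol in SMD: both count as about the same as in the gas phase. Acetonitrile and toluene leave the barrier about where the other does, 0.4 kcal/mol apart, both in the conductor-like model. The charges are IAO charges. The labelled atoms are the chain nitrogens N7, N2 and N5 and the alkyne carbons C4 and C1, and at them N7-C1 and N5-C4 form, N7-N2 drops to a single bond and C1-C4 drops to a double bond. The labelled atoms bear 0.21 e less charge, whatever its sign, at the transition state than at the reactant end of the path. Of every 100 steps computed alike whose labelled atoms bear over 0.10 e less charge, signs aside, at the transition state, acetonitrile in the conductor-like model lowers the barrier in 31, leaves it about the same in 35 and raises it in 34: this step is one of the 34 with the higher barrier; in SMD acetonitrile leaves this step's barrier about the same.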